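`C/[N:2]=[N+:5](\C)[N-:9]C(=O)C(F)(F)F.CC[C:1]#[C:7]C`

Two new bonds have to be made, N2-C7 and N9-C1, and each of them joins an end of a chain of three nitrogens to an end of a carbon-carbon triple bond. The step, with labels on the reacting atoms, is `C/[N:2]=[N+:5](\C)[N-:9]C(=O)C(F)(F)F.CC[C:1]#[C:7]C>>CC[C:1]1=[C:7](C)[N:2](C)[N:5](C)[N:9]1C(=O)C(F)(F)F`. As drawn, from left to right, this step is a 1,3-dipolar cycloaddition of an azimine to an alkyne. In the chain, N2 bears a methyl group and carries a double bond to N5, which bears a second methyl group and a positive formal charge. N9 carries the negative formal charge and the trifluoroacetyl group, attached through its carbonyl carbon. In the alkyne, C1 bears an ethyl group and C7 a methyl group. N2 therefore meets the methyl-bearing carbon C7, and N9 meets the ethyl-bearing carbon C1. Two drawn bonds change as well: N2-N5 drops to a single bond, and C7-C1 is a triple bond in the alkyne and a double bond in the product. The product holds a five-membered ring made of C1, C7, N2, N5 and N9, and it is drawn with no formal charges. Each nitrogen there has three single bonds: N2 to its methyl group, N5 and C7; N5 to its methyl group, N2 and N9; N9 to N5, C1 and the carbonyl carbon.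

What follows is electronic energy at B3LYP-D3(BJ)/def2-SVP in the gas phase wherever nothing else is named, with each barrier counted from the complex of the two partners. The bond orders are of Wiberg's kind, in the IAO basis. The pairs to look at along the path are N2 with C7 and N9 with C1. 25% into the stretch of the path in which the bonds change, the electronic energy at B3LYP-D3(BJ)/def2-SVP in the gas phase stands at 12.4 kcal/mol above the complex of the two partners; N2-C7 is 2.36 Å long (bond order 0.17), N9-C1 is 2.38 Å long (0.14).

Where does the transition state lie? The transition state comes at 42% of the stretch of the path in which the bonds change. How high is the barrier there? In the calculation the climb comes out as a barrier of 14.6 kcal/mol in electronic energy above the complex of the two partners at B3LYP-D3(BJ)/def2-SVP in the gas phase, and beside it stands a barrier of 18.7 kcal/mol in electronic energy above the complex of the two partners at ωB97M-V/def2-TZVP//B3LYP-D3(BJ)/def2-SVP in the gas phase. How far have the bond changes come at this saddle point? Judged by how far the bond changes have come, the transition state is early. Along the path the bonds change in one stage.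

Beyond the saddle point, the pairs N2 with C7 and N9 with C1 remain the ones to look at. 51% into the stretch of the path in which the bonds change, the electronic energy at B3LYP-D3(BJ)/def2-SVP in the gas phase stands at 13.5 kcal/mol above the complex of the two partners; N2-C7 is 2.03 Å long (bond order 0.47), N9-C1 is 2.09 Å long (0.39). At 51% of that stretch the path is not yet at its end: the energy there lies 61.8 kcal/mol above the minimum at the product end of the path. The calculation gives a reaction energy of -48.3 kcal/mol in electronic energy between the minima at the two ends of the path at B3LYP-D3(BJ)/def2-SVP in the gas phase.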